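How high is the barrier for `Fc1ccccc1[C:5]#[N+:3][S-:6].CO[C:4]#[CH:2]>>CO[c:4]1[c:5](-c2ccccc2F)[n:3][s:6][cH:2]1`, and what has to change on the way there?

Start with the bonds. Two have to be made, C5-C4 and S6-C2. None of the bonds on the left has to be broken outright. What the left side offers is two triple bonds, C5-N3 and C4-C2, and on the right both of them stand as bonds of a ring.

Now look at the partners one at a time. One partner is a nitrile sulfide. Its chain runs from the benzene ring through C5 to N3 and ends at S6, with a formal plus charge on N3 and a formal minus charge on S6. That benzene ring carries one fluorine, on the ring carbon adjacent to the point of attachment. The other partner is methoxyacetylene: C4 carries the methoxy group through its oxygen, and C2, the other end of the alkyne, carries a hydrogen.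

Both ends of the chain C5, N3, S6 have to find a new neighbour. C5 takes C4, and S6 takes C2, while N3 stays in the middle and gains no new neighbour. So C5, N3 and S6 come from the nitrile sulfide, and C4 and C2 come from the alkyne.

The product is an isothiazole, with a five-membered ring that holds three carbons, one nitrogen and one sulfur. Read around it: N3 is bonded to S6, S6 to C2, C2 to C4, C4 to C5, and C5 back to N3. The substituents stay where they were, the fluorophenyl group on C5, the methoxy group on C4 and the hydrogen on C2. The methoxy carbon therefore stands beside the carbon with the fluorophenyl group, and the carbon with the hydrogen is bonded to sulfur.

The whole change from the two partners to the ring is a single step with one saddle point, and the height of that saddle point is your question.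

Each number in a solvent rests on single points at the gas-phase geometries, in electronic energy at B3LYP-D3(BJ)/def2-SVP, and is set against the gas phase; the barrier is counted from the complex of the two partners; up to 0.5 kcal/mol counts as about the same.

For this step the calculation finds a barrier of 15.0 kcal/mol in the gas phase.

In acetonitrile the conductor-like model raises the barrier by 1.7 kcal/mol and SMD raises it by 1.9 kcal/mol.

In toluene the conductor-like model raises the barrier by 0.9 kcal/mol and SMD raises it by 1.2 kcal/mol.

In the conductor-like model the barrier comes out 0.8 kcal/mol higher in acetonitrile than in toluene.

The charges are IAO charges.

The labelled atoms are C5 and N3 of the carbon-nitrogen triple bond, S6 on N3, and C4 and C2 of the alkyne, with C5-C4 and S6-C2 as the new bonds and C5-N3 and C4-C2 as the two triple bonds that change their order.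

At the transition state the labelled atoms bear about as much charge, signs aside, as at the reactant end of the path.

In every 100 steps computed alike whose labelled atoms bear about as much charge, signs aside, at the transition state, acetonitrile in the conductor-like model lowers the barrier in 47, raises it in 18 and leaves it about the same in 35: this step belongs to the 18 with the higher barrier; in SMD acetonitrile raises this step's barrier.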